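Problem. For the rearrangement `C1O[C@@:4]1([C:6]#[N:9])[CH2:1][CH3:2]>>C1O[C:4]1=[C:6]=[N:9][CH2:2][CH3:1]`, how high is the barrier above the reactant, and which of the two forming bonds, C1-H2 or C2-N9, is further along at the transition state? The convention for the answer is this. The data set of Grambow, Pattanaik and Green reports no path followed down from this saddle point; it checked that the motion of the imaginary mode fits the bonds that change. The saddle point and the energies at B97-D3/def2-mSVP are the set's: electronic energies in the gas phase, each side as the set optimised it. Ours, at B3LYP-D3(BJ)/def2-SVP on the set's geometries, are the bond orders (Wiberg, IAO basis), the IAO charges and any energy named at that level.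

Solution. Read the structures. In the reactant `[CH3:2][CH2:1][C@@:4]1([C:6]#[N:9])CO1` the ethyl group is attached through C1 to the epoxide carbon C4, which also bears the cyano group C6-N9. In the product `[CH3:1][CH2:2][N:9]=[C:6]=[C:4]1CO1` the ethyl group is attached to N9 through C2, and the former H2 is bonded to C1. Four bonds therefore change as drawn: C1-C4 breaks, C2-H2 breaks, C1-H2 forms and C2-N9 forms. The reacting atoms C1, C2, H2, C4, C6 and N9 make up a ring of six atoms at the saddle point.

How high is the barrier? The forecaster reasoned that the cyano nitrogen should be a poor place for a neutral alkyl group to arrive. It thought that the epoxide oxygen could lend only mild help at C4. The forecaster pictured the ethyl fragment as an ethylene-like unit bridged by the hydrogen, and it expected a very large barrier for such a change of several bonds at once. The calculation gives a barrier above the reactant that comes to 98.3 kcal/mol. On the barrier: the blind forecast of 75.0 kcal/mol for the barrier was 23.3 kcal/mol too low. For the two sides the calculation gives a 38.9 kcal/mol reaction energy. The way back has a reverse barrier of 59.4 kcal/mol above the product.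

How long are the two heavy-atom contacts? The forecaster expected C1-C4 to be stretched beyond a single bond while still interacting. It reasoned that C2-N9 should be the shorter of the two since nitrogen is the smaller partner. The saddle point of the calculation shows C1-H2 at 1.29 Å and C2-N9 at 2.15 Å and C2-H2 at 1.42 Å and C1-C4 at 2.30 Å at the transition state. On the forming contact: the forecast of 2.10 Å for C2-N9 was 0.05 Å too short, which counts as a hit. On the breaking contact: the forecast of 2.30 Å for C1-C4 was exactly right, which counts as a hit.

How far has each forming bond come? In bond order, C1-H2 has made 52% of its change in bond order, and C2-N9 has made 30% of its change in bond order.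

In short: a barrier of 98.3 kcal/mol above the reactant at B97-D3/def2-mSVP; C1-H2 further along than C2-N9 at the transition state.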